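`C[C:6](C[CH2:7][C:9](N)=O)=[O:5]`

Read the groups off the drawing: C6 is a ketone carbon, bearing a methyl group and the double-bonded O5, and C9 is the carbon of a primary amide, bearing an amino group and its own carbonyl oxygen. Here is the step as drawn: `C[C:6](C[CH2:7][C:9](N)=O)=[O:5]>>C[C:6]1([O:5][C:9](N)=O)C[CH2:7]1`. A carbon-carbon bond forms, a carbon-oxygen bond forms, a carbon-carbon bond breaks and a carbon-oxygen double bond becomes a single bond: this step and the other members of its class, steps that start from one molecule, taken from two public data sets and computed anew, share this pattern of bonds. In the steps of one class the same bonds change and the same ones share an atom; the members have at most 10 non-hydrogen atoms.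

How are those two carbons linked? By two methylene carbons: C7 is bonded to C9, and its neighbour in the chain is bonded to C6. You start from `C[C:6](=[O:5])C[CH2:7][C:9](N)=O`, one open chain with no ring in it. Which bonds change? Four of them, all between labelled atoms. C6-C7 forms, and C9-O5 forms. C7-C9 breaks, and C6-O5 drops to a single bond. What is new in the product, `C[C:6]1([O:5][C:9](N)=O)C[CH2:7]1`? A cyclopropane ring of three carbons: C6, C7 and the methylene carbon between them. C6 now bears the methyl group and O5, and O5 bears C9, the carbon of a carbamate group with the amino group and the carbonyl oxygen on it.

Both barriers are electronic energies in the gas phase, counted from the minimum at the reactant end of the path, on geometries from B3LYP-D3(BJ)/def2-SVP. This step's barrier is 88.4 kcal/mol at B3LYP-D3(BJ)/def2-SVP and 86.5 kcal/mol at ωB97M-V/def2-TZVP: it moves by -1.9 kcal/mol. Its class, 119 steps computed alike, has a median of -0.3 kcal/mol for that change, with eight of ten from -3.0 kcal/mol to +3.2 kcal/mol: this step lies inside that span. In the median the class hardly moves, by -0.3 kcal/mol: what matters is the allowance; for a next step of this class computed alike, add the class's median to its barrier at B3LYP-D3(BJ)/def2-SVP and allow 3.5 kcal/mol either way for the barrier at ωB97M-V/def2-TZVP: the sum lay that near in eight of ten or more of the steps counted. Taken as it is, this step's barrier at B3LYP-D3(BJ)/def2-SVP misses the one at ωB97M-V/def2-TZVP by 1.9 kcal/mol; with the median added it reads 88.1 kcal/mol and misses by 1.6 kcal/mol: within the allowance. The 119 steps counted include this step.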